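Which groups sit on the reacting atoms of `O=C[CH2:4][C@H:5](C(F)(F)F)[O:7][CH:8]=[O:9]>>O=C/[CH:4]=[CH:5]\C(F)(F)F.[O:7]=[CH:8][OH:9]`? C4 bears H4 and the aldehyde group. C5 bears the trifluoromethyl group and O7 of the formate group, whose carbonyl oxygen is O9. What has to change? H4-O9 forms, H4-C4 breaks and C5-O7 breaks, while C4-C5 rises to a double bond, O7-C8 rises to a double bond and C8-O9 drops to a single bond. These atoms and H4 form a ring of six atoms at the transition state. The step drawn here, read from left to right, is an ester pyrolysis (syn elimination of an acid from a carboxylic or carbonic ester).

What could be said of the height from the structures alone? The forecaster reasoned that H4 should be unusually easy to remove from a carbon next to an aldehyde group. It expected charge building on C4 to spread onto the aldehyde oxygen. It also expected the product to gain a conjugated system. The forecaster thought the trifluoromethyl group would be unwelcome on C5 because that carbon should carry partial positive character. The forecaster concluded that the effect at C4 should outweigh the one at C5 and give a barrier below that of a plain alkyl formate. The forecaster reasoned that the reaction should cost electronic energy. It expected two strong single bonds to be traded for a pi bond and an oxygen-hydrogen bond that it mistakenly took to be weaker, though the oxygen-hydrogen bond is in fact stronger than either single bond that breaks. Conjugation in the product should recover part of that cost, and the trifluoromethyl group on a vinylic carbon should be slightly unfavourable. The forecaster concluded that the electronic reaction energy should be moderately positive.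

Before any height can mean anything, its terms must be fixed: energies are given in electronic energy at ωB97M-V/def2-TZVP//B3LYP-D3(BJ)/def2-SVP in the gas phase and a barrier is counted from the reactant at its lowest located minimum, unless something else is named. The calculation arrives at a 50.8 kcal/mol barrier at ωB97M-V/def2-TZVP//B3LYP-D3(BJ)/def2-SVP in the gas phase, in electronic energy, above the reactant at its lowest located minimum. The blind forecast of 42.0 kcal/mol for the barrier in electronic energy above the reactant at its lowest located minimum at ωB97M-V/def2-TZVP//B3LYP-D3(BJ)/def2-SVP in the gas phase turned out 8.8 kcal/mol too low.

But what kind of energy is that? Zero-point energy is the vibrational energy that a molecule keeps even in its lowest state. With that term the calculation reaches a 47.0 kcal/mol barrier at ωB97M-V/def2-TZVP//B3LYP-D3(BJ)/def2-SVP in the gas phase, in electronic energy with zero-point energy, above the reactant at its lowest located minimum. Enthalpy brings a 46.9 kcal/mol barrier at ωB97M-V/def2-TZVP//B3LYP-D3(BJ)/def2-SVP in the gas phase, in enthalpy, above the reactant at its lowest located minimum. Free energy comes to a 47.4 kcal/mol barrier at ωB97M-V/def2-TZVP//B3LYP-D3(BJ)/def2-SVP in the gas phase, in free energy (harmonic, 1 atm), above the reactant at its lowest located minimum. Treating the low modes after Grimme gives a 47.2 kcal/mol barrier at ωB97M-V/def2-TZVP//B3LYP-D3(BJ)/def2-SVP in the gas phase, in free energy (low modes after Grimme, 1 atm), above the reactant at its lowest located minimum. A change of standard state gives a 47.4 kcal/mol barrier at ωB97M-V/def2-TZVP//B3LYP-D3(BJ)/def2-SVP in the gas phase, in free energy (harmonic, 1 M), above the reactant at its lowest located minimum. With the Grimme treatment, that state gives a 47.2 kcal/mol barrier at ωB97M-V/def2-TZVP//B3LYP-D3(BJ)/def2-SVP in the gas phase, in free energy (low modes after Grimme, 1 M), above the reactant at its lowest located minimum.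

Is the answer tied to one functional? On the geometries optimised at B3LYP-D3(BJ)/def2-SVP, the saddle point's and those of the minima on both sides, the barrier in electronic energy above the reactant at its lowest located minimum in the gas phase comes to 46.4 kcal/mol at B3LYP-D3(BJ)/def2-SVP, 49.0 kcal/mol at B3LYP/6-31G(d), 50.7 kcal/mol at ωB97X-D/def2-SVP and 50.8 kcal/mol at ωB97M-V/def2-TZVP. Against the geometry's own level, from B3LYP-D3(BJ)/def2-SVP to B3LYP/6-31G(d)//B3LYP-D3(BJ)/def2-SVP the barrier, counted from the reactant at its lowest located minimum, rises by 2.6 kcal/mol; both barriers are in electronic energy in the gas phase. Likewise, from B3LYP-D3(BJ)/def2-SVP to ωB97X-D/def2-SVP//B3LYP-D3(BJ)/def2-SVP the barrier, counted from the reactant at its lowest located minimum, rises by 4.3 kcal/mol; both barriers are in electronic energy in the gas phase.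

What of a surrounding medium? The barrier, counted from the reactant at its lowest located minimum, falls by 1.2 kcal/mol on the way from the gas phase into a conductor-like polarizable continuum model of acetonitrile, at B3LYP-D3(BJ)/def2-SVP, in electronic energy. The second model of that solvent answers too: the barrier, counted from the reactant at its lowest located minimum, moves by 0.4 kcal/mol on the way from the gas phase into the SMD (solvation model based on density) continuum model of acetonitrile, at B3LYP-D3(BJ)/def2-SVP, in electronic energy: the two values count as about the same. Another solvent comes next: the barrier, counted from the reactant at its lowest located minimum, moves by 0.6 kcal/mol on the way from the gas phase into a conductor-like polarizable continuum model of toluene, at B3LYP-D3(BJ)/def2-SVP, in electronic energy: the two values count as about the same. Its second model completes the set: the barrier, counted from the reactant at its lowest located minimum, moves by 0.1 kcal/mol on the way from the gas phase into the SMD (solvation model based on density) continuum model of toluene, at B3LYP-D3(BJ)/def2-SVP, in electronic energy: the two values count as about the same.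

Where does the step lead? The path ends at a reaction energy of 8.2 kcal/mol at ωB97M-V/def2-TZVP//B3LYP-D3(BJ)/def2-SVP in the gas phase, in electronic energy, between the minima at the two ends of the path. The geometry's own level gives a reaction energy of 6.9 kcal/mol at B3LYP-D3(BJ)/def2-SVP in the gas phase, in electronic energy, between the minima at the two ends of the path. The separated products stand at a reaction energy of 20.0 kcal/mol at ωB97M-V/def2-TZVP//B3LYP-D3(BJ)/def2-SVP in the gas phase, in electronic energy, between the separate, relaxed molecules of the two sides. The blind forecast of 10.0 kcal/mol for the reaction energy in electronic energy between the separate, relaxed molecules of the two sides at ωB97M-V/def2-TZVP//B3LYP-D3(BJ)/def2-SVP in the gas phase turned out 10.0 kcal/mol too low.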